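`CC[B:1](CC)[C@H:9]1[CH:8]=[CH:6][C:7](F)=[CH:2]1`

The diethylboryl group sits on C9, a ring carbon that also carries one hydrogen. Boron itself is bonded to three carbons: two from the ethyl groups and C9. The ring has five carbons. C9 has two ring neighbours, C8 and C2, and both are drawn as alkene carbons. C6 lies between C8 and C7, and the fluorine sits on C7, two ring bonds from C9 and two from C8. The step as drawn is `CC[B:1](CC)[C@H:9]1[CH:8]=[CH:6][C:7](F)=[CH:2]1>>CC[B:1](CC)[C@@H:8]1[CH:9]=[CH:2][C:7](F)=[CH:6]1`.

As drawn, from left to right, this step is a [1,5]-sigmatropic shift of a boryl group around a cyclopentadiene ring. The two sides of this step are mirror images of one molecule, which a drawing without stereo marks does not show: the step is degenerate.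

In the drawn product the boryl group stands on C8 and the fluorine is still on C7. B1-C8 forms and B1-C9 breaks. Around the ring, C9-C2 and C6-C7 rise to double bonds, while C8-C6 and C7-C2 drop to single bonds.

From the structures one would expect the empty orbital on boron to reach toward C8 while B1-C9 stretches. The forecaster pictured boron bridging C8 and C9 in a three-centre arrangement. It reasoned that this arrangement should make the shift easy. The forecaster expected a central transition state because boron would bridge C8 and C9 evenly. It also expected the two boron-carbon bonds to change together. It concluded that the path should run in one stage over a single saddle.

Now the path itself, with the boron atom as the place to watch. What follows is electronic energy at B3LYP-D3(BJ)/def2-SVP in the gas phase, with each barrier counted from the minimum at the reactant end of the path, wherever nothing else is named. Bond orders are Wiberg bond orders in the IAO basis.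

Where does the transition state lie? 47% of the stretch of the path in which the bonds change lies before the transition state. Around B1, with C8 and C9 as its two partners, once 51% of the stretch of the path in which the bonds change lies behind, the electronic energy at B3LYP-D3(BJ)/def2-SVP in the gas phase has come to 5.3 kcal/mol above the minimum at the reactant end of the path; B1-C8 measures 1.76 Å (bond order 0.58), B1-C9 measures 1.83 Å (0.47). The blind forecast that the transition state would be central holds: judged by how far the bond changes have come at the transition state, 50% on average (under 40% early, over 60% late), the transition state is central; the per cent of the stretch says where it lies on the way, which is another measure.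

How high is the climb? The calculation gives a barrier of 5.0 kcal/mol at ωB97M-V/def2-TZVP//B3LYP-D3(BJ)/def2-SVP in the gas phase, in electronic energy, above the minimum at the reactant end of the path. Beside it stands a barrier of 5.3 kcal/mol at B3LYP-D3(BJ)/def2-SVP in the gas phase, in electronic energy, above the minimum at the reactant end of the path. The blind forecast of 12.0 kcal/mol for the barrier in electronic energy above the minimum at the reactant end of the path at B3LYP-D3(BJ)/def2-SVP in the gas phase came out 6.7 kcal/mol too high.

For the two bonds at boron, B1-C8 reaches half of its change at 45% of the stretch of the path in which the bonds change, and B1-C9 reaches half of its change at 49% of that stretch. On the sequence: the blind forecast that the two bonds would change together along the path is left without a verdict here.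

On the other side of the climb, at B1-C8 and B1-C9, once 99% of the stretch of the path in which the bonds change lies behind, the electronic energy at B3LYP-D3(BJ)/def2-SVP in the gas phase has come to 1.3 kcal/mol above the minimum at the reactant end of the path; B1-C8 measures 1.62 Å (bond order 0.85), B1-C9 measures 2.21 Å (0.17). The whole step comes to a 0.4 kcal/mol reaction energy at B3LYP-D3(BJ)/def2-SVP in the gas phase, in electronic energy, between the minima at the two ends of the path. As for the shape of the path, the blind forecast that the path would run in one stage holds: along the path the bonds change in one stage.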